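In `CC(=O)OC[C:9]1=[CH:1][C@H:3]([SiH3:6])[CH:8]=[CH:2]1>>CC(=O)OC[C:9]1=[CH:2][C@@H:8]([SiH3:6])[CH:3]=[CH:1]1`, Si6-C8 forms. Si6-C3 breaks in the same step. As drawn, from left to right, this step is a [1,5]-sigmatropic shift of a silyl group around a cyclopentadiene ring. The reactant, `CC(=O)OC[C:9]1=[CH:1][C@H:3]([SiH3:6])[CH:8]=[CH:2]1`, has a five-membered carbon ring made up of C9, C1, C3, C8 and C2, and its two ring double bonds are C9-C1 and C8-C2. C3 is the saturated ring carbon and a stereocentre: it bears the silyl group, through Si6, and one hydrogen. C1, C8 and C2 each bear one hydrogen. C9 bears no hydrogen; its substituent is an acetoxymethyl group, a methylene carbon joined to the single-bonded oxygen of an acetate ester. This side chain takes no part in the list of bonds that change, and the silicon atom keeps its three hydrogens. C3 and C8 are neighbours in the ring, so the silyl group passes from one ring carbon to the next one along. The ring bonds change with it: C3-C1 rises to a double bond, C2-C9 rises to a double bond, C8-C2 drops to a single bond and C9-C1 drops to a single bond. The product, `CC(=O)OC[C:9]1=[CH:2][C@@H:8]([SiH3:6])[CH:3]=[CH:1]1`, is a five-membered ring again, and its new saturated carbon and stereocentre is C8, bearing the silyl group and one hydrogen, while C3 now bears one hydrogen and belongs to a ring double bond. Both barriers are electronic energies in the gas phase, counted from the reactant at its lowest located minimum, on geometries from B3LYP-D3(BJ)/def2-SVP. 13.9 kcal/mol at B3LYP-D3(BJ)/def2-SVP, 13.9 kcal/mol at B3LYP-D3(BJ)/def2-TZVP: this step's barrier moves by 0.0 kcal/mol between the two. For that change the class's median is -0.1 kcal/mol over 212 steps computed alike; eight of ten lie between -0.5 kcal/mol and +0.3 kcal/mol; this step lies inside that span. The class's median move, -0.1 kcal/mol, is small: what counts on a next step of this class computed alike is the allowance: the barrier at B3LYP-D3(BJ)/def2-SVP with the median added came within 0.4 kcal/mol of the barrier at B3LYP-D3(BJ)/def2-TZVP in eight of ten or more of these steps. Held against this step: the sum, 13.8 kcal/mol, lies 0.1 kcal/mol from the barrier at B3LYP-D3(BJ)/def2-TZVP, 13.9 kcal/mol: inside the allowance.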